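Fluorine is the only group other than hydrogen on the ring of `F[C:2]1=[CH:9][CH2:1][CH2:5]1`. It sits on C2, one end of the ring's double bond. The other end of that double bond, C9, carries one hydrogen. C1 and C5 are methylene carbons: C5 is the direct neighbour of the fluorine-bearing C2, and C1 is the direct neighbour of C9. The ring has four members, all of them carbon.

What becomes of this ring? The step as drawn is `F[C:2]1=[CH:9][CH2:1][CH2:5]1>>F[C:2]([CH:9]=[CH2:1])=[CH2:5]`. The product has no ring. It is an open chain of four carbons, running C1, C9, C2, C5, with two double bonds, and the fluorine is still on C2. Every hydrogen also stays where it was: two on C1, two on C5, one on C9. The step is therefore an isomerisation, with the same atoms on both sides.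

Which bonds have to change for this? One bond is lost: C1-C5 breaks. It is the ring bond that touches neither end of the double bond. No new bond forms between atoms that were apart, and the carbon-fluorine bond stays intact. The remaining changes are changes of order: C1-C9 rises to a double bond, C2-C5 rises to a double bond, and C9-C2 drops to a single bond.

Where does that leave the fluorine? C1 and C5, once joined to each other, become the two methylene ends of the diene, at opposite ends of the chain. C2 and C9 become its two inner carbons, so the fluorine ends up on an inner carbon, next to the methylene end C5.

How high is the saddle point between these two structures?

No structure was relaxed in a solvent: each number there rests on single points at the gas-phase geometries and is set against the gas phase; energies are electronic, at B3LYP-D3(BJ)/def2-SVP, the barrier counted from the minimum at the reactant end of the path; 0.5 kcal/mol or less counts as about the same. In the calculation the opening of the ring has a barrier of 35.9 kcal/mol in the gas phase. With the conductor-like model, acetonitrile lowers the barrier by 0.4 kcal/mol; toluene lowers it by 0.2 kcal/mol: both count as about the same as in the gas phase. With SMD, acetonitrile raises the barrier by 0.6 kcal/mol; toluene raises it by 0.9 kcal/mol. Between the conductor-like model and SMD the barrier differs most for toluene: by 1.1 kcal/mol, SMD's being the higher.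

Which atoms of the ring take part in the change?

Charges are IAO charges. The labelled atoms are the carbons C1, C2, C5 and C9 as drawn: C1-C5 breaks, C1-C9 rises to a double bond, C2-C5 rises to a double bond, and C9-C2 drops to a single bond. At the transition state the labelled atoms bear about as much charge, signs aside, as at the reactant end of the path. Take 100 steps computed alike whose labelled atoms bear about as much charge, signs aside, at the transition state: acetonitrile in the conductor-like model lowers the barrier in 51 of them, leaves it about the same in 33 and raises it in 16; this step is among the 33 with about the same barrier; in SMD acetonitrile raises this step's barrier.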